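How high is the barrier in this step, you ask? Begin with the drawing: `[CoH:1]<-1(<-[C-:4]#[O+])(<-[C-]#[O+])(<-[CH:5](=[CH2:2]1)CN1CCN(c2sc3c(cccc3)n2)CC1)<-[C-]#[O+]>>[Co:1](<-[C-]#[O+])(<-[C-]#[O+])(<-[C-:4]#[O+])[CH2:2][CH2:5]CN1CCN(c2sc3c(cccc3)n2)CC1`. At the start, Co1 carries the hydride H1 and the alkene C5-C2, held side-on. From C5 a methylene leads to a piperazine ring, and the far nitrogen of that ring carries a benzothiazole. What happens here is an insertion of an alkene into a cobalt-hydrogen bond that gives the linear alkyl. In the starting complex Co1 bears three carbon monoxide ligands. At the end, Co1 is bonded to C2 and the former H1 sits on C5, while the piperazine and benzothiazole stay as drawn. The neural network potential OrbMol v2 gave geometries and energies; OrbMol v2 was fitted to ωB97M-V/def2-TZVPD, and a small network trained at that level on like steps corrected geometries and energies alike.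

Now, what does the drawing leave open? Which ligand sits across from H1? On Co1, C4 starts opposite H1, and at the end it stands beside H1. How does the alkene lie before the step begins? At the start the alkene is already lined up with the bond from Co1 to H1. What becomes of the contacts around H1? C5-H1 forms while Co1-H1 and Co1-C5 turn into an agostic contact. Does the end form keep anything the drawing omits? Though it is not drawn, at the end H1 and C5 are still held by Co1, an agostic contact. Which spin state applies? The complex was computed as a singlet at all three points. How many ligand arrangements were examined? One arrangement of the ligands was computed. Did any other part of the molecule get a trial? No other reactive group of the molecule was tried.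

Take the lengths next, with the bonds around H1 first. Co1-H1 goes from 1.48 Å through 1.49 Å in the transition structure to 1.74 Å. C5-H1 moves from 1.65 Å at the saddle to 1.17 Å at the end. Co1-C5 is 2.23 Å at the start, 2.14 Å at the transition state and 2.23 Å at the end. Then come the alkene carbons and their new link to cobalt. C5-C2 reads 1.40 Å at the transition state, against 1.36 Å at the start and 1.50 Å at the end. Co1-C2 moves from 2.09 Å in the transition structure to 1.96 Å at the end. The angles complete the saddle point: the angle C2-Co1-H1 measures 89° at the transition state, and at the saddle point the angle Co1-H1-C5 comes to 86°.

Now for your question. The scale is gas-phase electronic energy, from the first minimum. The barrier is a climb of 2.0 kcal/mol to the saddle point. The path started from a single starting conformer. Counted from the start, the final form is 5.5 kcal/mol lower. In one direction, forward or back, the barrier is near the error of the method. The electronic energies include no zero-point energy, and a hydrogen moves in this step. The calculation did not choose which carbon ends on cobalt; the drawing set it.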